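Nothing in this molecule makes the step easy: the forecaster thought so on seeing the open chain `O=[C:7](CO[CH:9]=[O:3])[NH2:1]` next to the ring `O=[C:7]1CO[C@@H:9]([NH2:1])[O:3]1`. As drawn, the amino nitrogen N1 sits on the amide carbon C7. A methylene group and an ether oxygen link C7 to the formyl carbon C9, which bears the doubly bonded oxygen O3. To reach the product, N1-C7 breaks, N1-C9 forms and C7-O3 forms, and C9-O3 drops to a single bond. The new ring has five atoms, and the reacting atoms N1, C7, O3 and C9 form a ring of four atoms at the transition state.

The forecaster reasoned that the amide nitrogen would be a poor leaving group, since its lone pair was thought to be shared with the neighbouring carbonyl group. It reasoned that O3 should be only a weak nucleophile. The forecaster pictured the nitrogen bridging two carbons at once, with no proton relay and no catalyst to help, so it expected a very costly barrier. The forecaster argued that the several bond changes would run synchronously, and it concluded that the transition state should be central. On the lengths, the forecaster held that the oxygen would add to the amide carbon before the nitrogen leaves. The new nitrogen-carbon bond was expected to be the longer of the two forming bonds, since the forecaster thought the nitrogen would still be shared between both carbons.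

Now to what the calculation gives for the geometry. The saddle point shows 1.55 Å for N1-C9 and 1.98 Å for C7-O3 and 1.76 Å for N1-C7 at the transition state. For reference, the path starts with N1-C7 at 1.36 Å at the reactant end of the path. It finishes with N1-C9 at 1.44 Å at the product end of the path and C7-O3 at 1.36 Å.

How far has each bond come by then? A word on the measures: the bond orders are of Wiberg's kind, in the IAO basis and the charges are IAO charges, at B3LYP-D3(BJ)/def2-SVP. By that count, N1-C9 has made 79% of its change in bond order at the transition state, while C7-O3 has made 32% of its change in bond order. The bond changes are thus less synchronous than the forecaster expected. For the breaking bond, N1-C7 has made 54% of its change in bond order. That puts it ahead of C7-O3, so by this measure the guess that the oxygen would add before the nitrogen leaves does not hold. The calculation also finds that along the path C7-O3 lags behind N1-C9, and that the path runs in one stage. Seen over the set, on average the three forming and breaking bonds stand at 55% of their change in bond order at the transition state. The carbonyl bond of the formyl group is found with a bond order of 1.24 for C9-O3. On the oxygen the calculation puts O3 with a charge of -0.41 e at the reactant end of the path, and then O3 with a charge of -0.57 e at the transition state. The saddle point has a single imaginary frequency of 348i cm-1.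

What does the climb cost? The convention comes before the number: energies are given in electronic energy at ωB97M-V/def2-TZVP//B3LYP-D3(BJ)/def2-SVP in the gas phase, unless something else is named, and a barrier is counted from the minimum at the reactant end of the path. The calculation gives a 53.2 kcal/mol barrier in electronic energy above the minimum at the reactant end of the path at ωB97M-V/def2-TZVP//B3LYP-D3(BJ)/def2-SVP in the gas phase. Between the two ends it gives a reaction energy of 9.1 kcal/mol in electronic energy between the minima at the two ends of the path at ωB97M-V/def2-TZVP//B3LYP-D3(BJ)/def2-SVP in the gas phase.

That leaves the guesses, one at a time. On the height of the climb, the blind forecast of 52.0 kcal/mol for the barrier in electronic energy above the minimum at the reactant end of the path at ωB97M-V/def2-TZVP//B3LYP-D3(BJ)/def2-SVP in the gas phase came out 1.2 kcal/mol too low, which counts as a hit. On where the saddle point lies along the way, the blind forecast that the transition state would be central holds: this is a central transition state. For the bond that carries the amino group to its new carbon, the blind forecast of 1.90 Å for N1-C9 at the transition state came out 0.35 Å too long. For the bond that closes the ring, the forecast of 1.80 Å for C7-O3 came out 0.18 Å too short.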